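A: In `CC(C)[C@@:4]1(F)[CH:1]=[CH:9][C:8]1=O>>CC(C)/[C:4](F)=[CH:1]/[CH:9]=[C:8]=O`, C4 carries a fluorine and an isopropyl group, and C8, bonded to C4, carries the carbonyl oxygen. C1 and C9 each carry one hydrogen and share the ring double bond.

B: Which bonds change?

A: C8-C4 breaks, C8-C9 rises to a double bond, C1-C4 rises to a double bond, and C9-C1 drops to a single bond. As drawn, from left to right, this step is an electrocyclic ring opening of a cyclobutenone to a vinylketene.

B: What would one expect from the structures alone?

A: The forecaster reasoned that the fluorine would have to rotate inward. It thought that a fluorine lone pair should interact favourably with the in-plane acceptor orbital of the developing ketene, and that this should largely cancel the inward penalty. It also expected the opening of the ring to help the climb.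

B: And the end point?

A: The forecaster expected ring opening and conjugation to favour the product. It reasoned that fluorine should prefer a saturated carbon over an alkene carbon, and that a ketene should be a less stable carbonyl than a ketone. It concluded that the vinylketene should lie above the reactant.

B: How high is the climb in the calculation?

A: Energies are given in electronic energy at ωB97M-V/def2-TZVP//B3LYP-D3(BJ)/def2-SVP in the gas phase, unless something else is named, and a barrier is counted from the reactant at its lowest located minimum. The calculation gives a 37.6 kcal/mol barrier in electronic energy above the reactant at its lowest located minimum at ωB97M-V/def2-TZVP//B3LYP-D3(BJ)/def2-SVP in the gas phase. The blind forecast of 28.0 kcal/mol for the barrier in electronic energy above the reactant at its lowest located minimum at ωB97M-V/def2-TZVP//B3LYP-D3(BJ)/def2-SVP in the gas phase lies 9.6 kcal/mol under the calculated value.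

B: Now the vibrations. What is the first correction?

A: Even at its lowest vibrational level a molecule keeps some energy, and that is the zero-point energy. With this term the saddle point stands at a 35.7 kcal/mol barrier in electronic energy with zero-point energy above the reactant at its lowest located minimum at ωB97M-V/def2-TZVP//B3LYP-D3(BJ)/def2-SVP in the gas phase.

B: Enthalpy next?

A: Enthalpy brings a 35.9 kcal/mol barrier in enthalpy above the reactant at its lowest located minimum at ωB97M-V/def2-TZVP//B3LYP-D3(BJ)/def2-SVP in the gas phase.

B: And free energy?

A: The harmonic treatment yields a 35.2 kcal/mol barrier in free energy (harmonic, 1 atm) above the reactant at its lowest located minimum at ωB97M-V/def2-TZVP//B3LYP-D3(BJ)/def2-SVP in the gas phase. Treating the low modes after Grimme yields a 35.5 kcal/mol barrier in free energy (low modes after Grimme, 1 atm) above the reactant at its lowest located minimum at ωB97M-V/def2-TZVP//B3LYP-D3(BJ)/def2-SVP in the gas phase.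

B: What does the molar standard state do to these two?

A: The harmonic treatment now stands at a 35.2 kcal/mol barrier in free energy (harmonic, 1 M) above the reactant at its lowest located minimum at ωB97M-V/def2-TZVP//B3LYP-D3(BJ)/def2-SVP in the gas phase. The Grimme treatment stands at a 35.5 kcal/mol barrier in free energy (low modes after Grimme, 1 M) above the reactant at its lowest located minimum at ωB97M-V/def2-TZVP//B3LYP-D3(BJ)/def2-SVP in the gas phase.

B: Can the count start somewhere else?

A: The end of the path is a starting point of its own, and there the calculation finds a 37.6 kcal/mol barrier in electronic energy above the minimum at the reactant end of the path at ωB97M-V/def2-TZVP//B3LYP-D3(BJ)/def2-SVP in the gas phase.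

B: Where does the step lead?

A: The path ends with a -4.7 kcal/mol reaction energy in electronic energy between the minima at the two ends of the path at ωB97M-V/def2-TZVP//B3LYP-D3(BJ)/def2-SVP in the gas phase. The two sides show a -4.7 kcal/mol reaction energy in electronic energy between the separate, relaxed molecules of the two sides at ωB97M-V/def2-TZVP//B3LYP-D3(BJ)/def2-SVP in the gas phase. The geometry method shows a -8.7 kcal/mol reaction energy in electronic energy between the minima at the two ends of the path at B3LYP-D3(BJ)/def2-SVP in the gas phase. The blind forecast of 6.0 kcal/mol for the reaction energy in electronic energy between the separate, relaxed molecules of the two sides at ωB97M-V/def2-TZVP//B3LYP-D3(BJ)/def2-SVP in the gas phase lies 10.7 kcal/mol over the calculated value.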